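Student: How high is the barrier for this step, and how long are the two changing bonds at the saddle point?

Tutor: Let us go through it patiently, with a forecaster who could see the structures, the bonds that change, the level and the medium, and who could see no number of the calculation. The reaction as drawn is `c1cc(-c2c(cc(C3CC[N:6](CC3)[C@@H](CO)[C@@H](O)C)[nH]2)-c2ccncc2)ccc1F.c1c(ccc(c1)F)[CH2:5][Br:1]>>C[C@H](O)[C@H](CO)[N@+:6]1([CH2:5]c2ccc(F)cc2)CC[C@@H](c2cc(-c3ccncc3)c(-c3ccc(F)cc3)[nH]2)CC1.[Br-:1]`. The change drawn is a substitution of halide by a tertiary amine. N6 is the ring nitrogen of the substrate, and C5 is the methylene carbon of the fluorobenzyl bromide, bonded to Br1. N6-C5 forms and C5-Br1 breaks. In the drawn product N6 bears a positive charge, and bromide stands apart as an anion.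

The forecaster reasoned that charge would separate with nothing around the partners to absorb it, and it expected this to raise the barrier. The forecaster thought the benzylic position should lower the barrier. It reasoned that bromide would leave readily and that the ring nitrogen would be a strong nucleophile. It argued that the two hydroxyl groups might help hold the departing bromide. It expected the three carbons on N6 to resist the incoming benzyl group and to raise the energy. The forecaster concluded with one figure for the barrier and one length for each changing bond. It expected N6-C5 to stay longer than in the product but to be clearly formed. The forecaster expected the carbon-bromine bond to be strongly stretched, and it reasoned that the ion pair would gain electrostatic stabilisation only with that stretch.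

Now for the calculation. The origin of the coordinates and energies is the neural network potential OrbMol v2. For the energy, the scale is gas-phase electronic energy, from the complex of both partners, unless noted. The computation gives a barrier of 38.9 kcal/mol. The blind guess of 20.0 kcal/mol for the barrier ended up 18.9 kcal/mol too low. The path was followed from one starting conformer.

Next, look at the picture of the saddle point. The three reacting atoms show N6-C5-Br1 at 148° at the saddle point. Before we read any bond, GFN2-xTB yielded the Wiberg bond orders and the charges. The same picture has N6-C5 with a bond order of 0.29 at the transition state and C5-Br1 with a bond order of 0.49.

Now the lengths, one bond at a time. The product has N6-C5 measuring 1.53 Å at the path's end, and the saddle point has N6-C5 at 2.11 Å at the saddle. The forecast of 2.10 Å for N6-C5 was 0.01 Å too short. The other bond shows C5-Br1 at 1.96 Å at the path's reactant end, and the saddle point has C5-Br1 measuring 2.53 Å in the transition state. The guess of 2.52 Å for C5-Br1 came out 0.01 Å too short. The potential was trained to match ωB97M-V in def2-TZVPD.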